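`COC[C@H:4]1[CH:6]=[CH:5][CH:3]=[CH:7]1`

Let us put the bonds on the board. H4-C4 breaks and H4-C7 forms: those are the two bonds to hydrogen that this step has to deal with. The reactant is `COC[C@H:4]1[CH:6]=[CH:5][CH:3]=[CH:7]1`, a five-membered carbon ring. C4 is its one saturated carbon, and it bears both H4 and the methoxymethyl side chain. The product is `COC[C:4]1=[CH:6][CH:5]=[CH:3][CH2:7]1`, where the former H4 stands on C7, the ring neighbour of C4, and the side chain is still on C4.

Now we read the rest of the ring off the two drawings. In the reactant the double bonds are drawn between C6 and C5 and between C3 and C7. In the product they are drawn between C4 and C6 and between C5 and C3. That gives four more entries: C4-C6 rises to a double bond, C5-C3 rises to a double bond, C6-C5 drops to a single bond, and C3-C7 drops to a single bond. The ether chain is drawn the same on both sides, and we leave it alone.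

What is open? Where on the path does the transition state lie? How is H4 shared between its two carbons near the top? How high is the climb? And does the path run through in one go or in separate stages?

We need two conventions on the board. For everything about bonding, bond orders are Wiberg bond orders in the IAO basis and charges are IAO charges. For the energies, barriers are counted from the minimum at the reactant end of the path; unless something else is named they are given in electronic energy, in the gas phase, at B3LYP-D3(BJ)/def2-SVP.

On the last question, the calculation tells us that the path has a single stage.

Now we walk from the reactant end and keep our eyes on H4 and its two carbon partners. We stop at a point in the middle of the stretch and look at both distances and both bond orders side by side: 48% into the stretch of the path in which the bonds change, the electronic energy at B3LYP-D3(BJ)/def2-SVP in the gas phase stands at 24.8 kcal/mol above the minimum at the reactant end of the path; H4-C7 is 1.35 Å long (bond order 0.38), H4-C4 is 1.28 Å long (0.48).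

Where is the saddle point itself? In the computed path the transition state lies at 52% of the stretch of the path in which the bonds change, and judged by how far the bond changes have come, the transition state is central.

How high is the top? For the path's own geometry level we write down a barrier of 25.0 kcal/mol in electronic energy above the minimum at the reactant end of the path at B3LYP-D3(BJ)/def2-SVP in the gas phase. Right beside it, from a single-point energy on the same geometries, goes a barrier of 25.6 kcal/mol in electronic energy above the minimum at the reactant end of the path at ωB97M-V/def2-TZVP//B3LYP-D3(BJ)/def2-SVP in the gas phase.

How do the two bonds to H4 stand along the path, each taken by its own change? For the bond at the old carbon, H4-C4 reaches half of its change at 50% of the stretch of the path in which the bonds change. For the bond at the new carbon, H4-C7 reaches half of its change at 53% of that stretch.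

We walk on, past the top toward the product end, and ask the same things of H4 once again: how long is each of its two contacts, what bond order does each carry, and where does the energy stand? At our second stop, 74% into the stretch of the path in which the bonds change, the electronic energy at B3LYP-D3(BJ)/def2-SVP in the gas phase stands at 17.9 kcal/mol above the minimum at the reactant end of the path; H4-C7 is 1.17 Å long (bond order 0.72), H4-C4 is 1.57 Å long (0.16).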